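`N#CC[C:4]#[N+:6][S-:9].C1CC[C:8](=[O:1])C1`

C4-O1 and S9-C8 are the bonds to be made in `N#CC[C:4]#[N+:6][S-:9].C1CC[C:8](=[O:1])C1>>N#CC[C:4]1=[N:6][S:9][C:8]2(CCCC2)[O:1]1`; what has to be broken?

The step drawn here, read from left to right, is a 1,3-dipolar cycloaddition of a nitrile sulfide to a carbonyl group.

No bond is broken outright. C4-N6 is drawn triple on the left and double on the right, and O1-C8, the double bond of the carbonyl group, drops to a single bond.

What are the two molecules on the left? The first is the nitrile sulfide `N#CC[C:4]#[N+:6][S-:9]`. Its C4 carries a methylene group, which in turn bears a cyano group. N6, triply bonded to C4, has a formal positive charge, and S9, bonded to N6, has a formal negative charge. The second is cyclopentanone, `[O:1]=[C:8]1CCCC1`, in which C8 is the carbonyl carbon, a member of the five-membered carbon ring, and O1 is the carbonyl oxygen.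

What stands on the right? The single product `N#CC[C:4]1=[N:6][S:9][C:8]2(CCCC2)[O:1]1` has no formal charges. Its new five-membered ring runs through C4, N6, S9, C8 and O1.

What sits at C8 in the product? It carries O1, S9 and two ring methylene groups, and it is the one atom shared by the two rings.

The two levels differ in how the energy is computed, not in the structures: the geometries are those of B3LYP-D3(BJ)/def2-SVP; the comparison is of electronic energies in the gas phase; a reaction energy is the difference between the separate, relaxed molecules of the two sides. At B3LYP/def2-SVP this step's reaction energy is -28.4 kcal/mol; at B3LYP-D3(BJ)/def2-SVP it is -36.1 kcal/mol; the shift is -7.7 kcal/mol. In this class, with 63 steps counted, shifts run from -9.4 kcal/mol to -5.6 kcal/mol in eight cases of ten, with a median of -7.3 kcal/mol; this step, one of those counted, lies inside that span. With a further step of this class in hand, its reaction energy at B3LYP/def2-SVP less 7.3 kcal/mol stands for the one at B3LYP-D3(BJ)/def2-SVP, allowing 2.1 kcal/mol (how far that span reaches from its median); what the margin covers is the shift's spread among the counted steps, not the error of either level. Worked on this step, -28.4 kcal/mol less 7.3 kcal/mol makes -35.7 kcal/mol; the value computed at B3LYP-D3(BJ)/def2-SVP is -36.1 kcal/mol, 0.4 kcal/mol away, inside the margin. This step's reaction energy is better taken from ωB97M-V/def2-TZVP, which on the same geometries gives -43.9 kcal/mol.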